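`C[O:3][C@@H:11]1[C@@H:2]([OH:7])[C@@H:6]([OH:9])[C@@H:12]([S:8][C@H]2O[C@@H](C(=O)O)[C@H](O[C@H]3O[C@@H](C(=O)O)[C@H](O)[C@H](O)[C@@H]3O)[C@H](O)[C@@H]2O)[C@H:4]([C:5](O)=[O:1])[O:10]1`

You asked how this molecule moves, and the answer starts with its rings, which form a chain: an end ring carrying a methoxy group is joined through sulfur S8 to a middle ring, and the middle ring is joined through a bridging oxygen to a far ring. Here is the molecule: `C[O:3][C@@H:11]1[C@@H:2]([OH:7])[C@@H:6]([OH:9])[C@@H:12]([S:8][C@H]2O[C@@H](C(=O)O)[C@H](O[C@H]3O[C@@H](C(=O)O)[C@H](O)[C@H](O)[C@@H]3O)[C@H](O)[C@@H]2O)[C@H:4]([C:5](O)=[O:1])[O:10]1`. Each ring holds a ring oxygen and a carboxylic acid, and the other ring carbons of the middle and far rings carry hydroxyl groups, the bridging oxygen or the sulfur. The part that moves is the end ring, C11-C2-C6-C12-C4-O10. The step is a tetrahydropyran ring moving out of its chair. We follow this ring alone, atom by atom, and the numbers come from a single calculation. Coordinates and energies are those of OrbMol v2, which is a neural network potential. Walk round the ring with me. C11 bears the methoxy oxygen O3 and is bonded to the ring oxygen O10. C2 and C6 carry the hydroxyl oxygens O7 and O9. C12 carries the sulfur link to the middle ring, and C4, also bonded to O10, carries the acid carbon C5.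

Which way does each group point at the outset? In the chair, O3 on C11 is equatorial, O7 on C2 is equatorial, O9 on C6 is axial, S8 on C12 is equatorial and C5 on C4 is equatorial. The path starts from this chair, which need not be the lower one. Where does the ring go from there? The ring sets out as a chair and ends as a twist-boat. How deep is the pucker at each point along the way? The ring's puckering amplitude goes from 0.56 Å in the chair to 0.52 Å in the transition structure and to 0.71 Å in the twist-boat. What does the acid group on C4 do meanwhile? A turn about C4-C5 comes with the motion. Now for the calculation behind these shapes. The potential was built to copy ωB97M-V in def2-TZVPD. With the shapes in hand, we can turn to the energies. Barriers count from the starting form, as gas-phase electronic energy. The path crosses a saddle point 6.4 kcal/mol above the start. The path was traced from a single initial conformer. Counted from the start, the final form is 2.0 kcal/mol higher. From the twist-boat, the path has a return barrier of 4.4 kcal/mol. What of the ring's other chair? The other chair lies beyond this step and was left out.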